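`CCOC(=O)[C:2]1([Se@:5](C)=[O:7])CC[CH2:1]1`

Reactant first: C2, a carbon of a four-membered carbocycle, carries an ethyl ester group and the selenium Se5, and Se5 in turn carries a methyl group and the oxygen O7, drawn double to it. C1, the ring neighbour of C2, is a methylene carbon, and H1 is one of its two hydrogens. The step as drawn is `CCOC(=O)[C:2]1([Se@:5](C)=[O:7])CC[CH2:1]1>>CCOC(=O)[C:2]1=[CH:1]CC1.C[Se:5][OH:7]`. As drawn, from left to right, this step is a selenoxide syn elimination. On the carbon side, the C1-H1 bond breaks and the C2-Se5 bond breaks, and H1 ends up on oxygen, where the H1-O7 bond forms. At the saddle point the reacting atoms form a ring of five atoms, and the arrangement is s-cis: the oxygen of the non-reacting carbonyl group on C2 is on the same side of its bond to C2 as the forming double bond C1-C2. Two molecules result. In the carbocycle, C1-C2 rises to a double bond, with C1 now bearing one hydrogen and C2 the ester group. In the other molecule, Se5-O7 drops to a single bond, and Se5 bears the methyl group and O7. Geometries from B3LYP-D3(BJ)/def2-SVP; on them electronic energies in the gas phase, barriers from the reactant at its lowest located minimum. At B3LYP/def2-SVP this step's barrier is 16.1 kcal/mol, at B3LYP-D3(BJ)/def2-SVP 17.4 kcal/mol: a move by +1.3 kcal/mol. The median move among 151 steps of its class computed alike is +0.8 kcal/mol; eight of ten of those steps lie between +0.1 kcal/mol and +1.9 kcal/mol: this step lies inside that span. The steps scatter around the class's median move, +0.8 kcal/mol, by more than its size, so mind the allowance first; what carries over to a next step computed alike is the barrier at B3LYP/def2-SVP plus the class's median, with an allowance of 1.1 kcal/mol, as an estimate of the barrier at B3LYP-D3(BJ)/def2-SVP: the sum lay that near in eight of ten or more of the steps counted. With no median added, this step's two barriers, 16.1 kcal/mol and 17.4 kcal/mol, are 1.3 kcal/mol apart; the sum comes to 16.9 kcal/mol with the median, 0.5 kcal/mol away: within the allowance. This step is not among the 151 steps counted. B3LYP-D3(BJ)/def2-SVP puts this step's barrier too low: on the same geometries ωB97M-V/def2-TZVP gives 27.1 kcal/mol.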